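Look at what sits around the reacting atoms in the two molecules as drawn, `C/[N:2]=[C:3](\C)[O:8][c:5]1ccc(C(C)=O)cc1` and `C/[N:2]=[C:3](\C)[O:8][c:5]1ccccc1`. Both carry a methyl group on N2 and a methyl group on C3, and C3 is joined to N2 by a double bond and to O8 by a single one. O8 in turn holds the aryl ring at C5. What has to happen to reach `CC(=O)c1cc[c:5]([N:2](C)[C:3](C)=[O:8])cc1` and `C[C:3](=[O:8])[N:2](C)[c:5]1ccccc1`? C5-N2 forms and C5-O8 breaks, while O8-C3 rises to a double bond and C3-N2 drops to a single bond.

And where is the one change? Look at the ring carbon para to C5: the hydrogen member has a hydrogen there, the acetyl member an acetyl group. That carbon gains and loses no bond and has no reacting atom beside it: the change stands further off.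

So what would you expect from the structures alone? The forecaster pictured N2 attacking C5 in the manner of a nucleophilic aromatic substitution. It reasoned that negative charge would gather on the ring. It argued that the para acetyl group should spread that charge onto its carbonyl oxygen. It thought the hydrogen member would have nothing on the ring to take up that charge. The forecaster judged the acetyl group a moderately strong acceptor, and it expected a gap between the two barriers in favour of the acetyl member.

Unless something else is named, an energy here is an electronic energy at ωB97M-V/def2-TZVP on geometries from B3LYP-D3(BJ)/def2-SVP in the gas phase, and a barrier is counted from the reactant at its lowest located minimum. The blind forecast that the acetyl member would have the lower barrier holds: the barrier in electronic energy above the reactant at its lowest located minimum at ωB97M-V/def2-TZVP//B3LYP-D3(BJ)/def2-SVP in the gas phase for the hydrogen member, 41.1 kcal/mol, is higher than that for the acetyl member, 37.1 kcal/mol. Now the gap itself. The blind forecast of 4.0 kcal/mol for the gap by which the acetyl member would lie below the other, both barriers taken in electronic energy above the reactant at its lowest located minimum at ωB97M-V/def2-TZVP//B3LYP-D3(BJ)/def2-SVP in the gas phase, came out exactly right, which counts as a hit. What has the one group done to the barrier, then? The barrier in electronic energy above the reactant at its lowest located minimum at ωB97M-V/def2-TZVP//B3LYP-D3(BJ)/def2-SVP in the gas phase of the acetyl member lies 4.0 kcal/mol below that of the hydrogen member.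

Now go to the two transition states and take them bond by bond. The charges are IAO charges and the bond orders are of Wiberg's kind, in the IAO basis, at B3LYP-D3(BJ)/def2-SVP. The acetyl group stands para to C5. The bond to ask about now is C5-O8, the one that leaves the ring at that carbon. You find that C5-O8 at the transition state of the hydrogen member, 1.71 Å, is longer than that bond at the transition state of the acetyl member, 1.64 Å. What about the new bond at the same carbon? C5-N2 at the transition state of the hydrogen member, 1.83 Å, is longer than that bond at the transition state of the acetyl member, 1.78 Å. Where do these structures stand along the path? The transition state is central in both members.

Turn to the two atoms that trade places at C5, the oxygen and the nitrogen. The charge on O8 at the transition state of the acetyl member, -0.37 e, is more positive than that at the transition state of the hydrogen member, -0.40 e. Then the nitrogen: the charge on N2 at the transition state of the hydrogen member, -0.23 e, is more negative than that at the transition state of the acetyl member, -0.20 e.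

Where does each step end? The calculation gives a reaction energy for the hydrogen member of -20.1 kcal/mol in electronic energy between the separate, relaxed molecules of the two sides at ωB97M-V/def2-TZVP//B3LYP-D3(BJ)/def2-SVP in the gas phase. Next to it stands a reaction energy for the acetyl member of -19.1 kcal/mol in electronic energy between the separate, relaxed molecules of the two sides at ωB97M-V/def2-TZVP//B3LYP-D3(BJ)/def2-SVP in the gas phase.

Does the barrier go along with the C5-O8 distance at the transition state in this pair? In this pair the lower barrier in electronic energy above the reactant at its lowest located minimum at ωB97M-V/def2-TZVP//B3LYP-D3(BJ)/def2-SVP in the gas phase goes with the shorter C5-O8 distance at the transition state.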